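`[CH:5]#[N+:4][NH-:2].COC(=O)[CH:7]=[C:1](C)C`

What happens to the barrier and to the transition state of this ring closure when the methoxycarbonyl group on C7 is exchanged for a formyl group?

The methoxycarbonyl member runs as `[CH:5]#[N+:4][NH-:2].COC(=O)[CH:7]=[C:1](C)C>>COC(=O)[C@@H:7]1[NH:2][N:4]=[CH:5][C:1]1(C)C`, and the formyl member as `[CH:5]#[N+:4][NH-:2].C[C:1](C)=[CH:7]C=O>>C[C:1]1(C)[CH:5]=[N:4][NH:2][C@H:7]1C=O`. Both start from the same small partner, `[CH:5]#[N+:4][NH-:2]`, with carbon C5 at one end and nitrogen N2 at the other. The alkene carries two methyl groups on C1 in both members, and its other carbon, C7, bears the group that varies. C5-C1 and N2-C7 form, and a five-membered ring closes. C1-C7 drops to a single bond, and the triple bond C5-N4 drops to a double bond.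

The change therefore sits directly on an atom that gains a bond, and right next to C1, the atom that gains the other one. What does this exchange do to the barrier? Does it touch only the bond at C7, or also the bond at C1? Does it reach the end of the step?

To begin with the energies, unless something else is named, an energy here is an electronic energy at ωB97M-V/def2-TZVP on geometries from B3LYP-D3(BJ)/def2-SVP in the gas phase, and a barrier is counted from the separated molecules. In the calculation, going from the methoxycarbonyl member to the formyl member lowers the barrier in electronic energy above the separated molecules at ωB97M-V/def2-TZVP//B3LYP-D3(BJ)/def2-SVP in the gas phase by 2.1 kcal/mol, from 8.5 kcal/mol to 6.4 kcal/mol.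

Now to the transition states, where the charges are IAO charges and the bond orders are of Wiberg's kind, in the IAO basis, at B3LYP-D3(BJ)/def2-SVP. The bond to ask about at this point is N2-C7, which forms on the atom that carries the group. In the optimised structures, N2-C7 at the transition state of the methoxycarbonyl member, 2.52 Å, is shorter than that bond at the transition state of the formyl member, 2.59 Å.

How do the two new bonds stand to each other in the formyl member? At the transition state of the formyl member, N2-C7 is less advanced than C5-C1.

What of C5-C1, at the atom next to C7, and of the charges on the reacting atoms? Here the two members are about the same in the C5-C1 distance, the charge on C5, the charge on N2, the charge on C1 and the charge on C7, all at the transition state.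

Where on the path do these saddle points lie? The calculation finds that the transition state is early in both members.

Both products contain the five-membered ring, with the varied group on C7. For the end of the step, the reaction energy in electronic energy between the separate, relaxed molecules of the two sides at ωB97M-V/def2-TZVP//B3LYP-D3(BJ)/def2-SVP in the gas phase for the methoxycarbonyl member, -64.0 kcal/mol, and that for the formyl member, -63.4 kcal/mol, are about the same.

How does the barrier go with the N2-C7 distance at the transition state?

In this pair the lower barrier in electronic energy above the separated molecules at ωB97M-V/def2-TZVP//B3LYP-D3(BJ)/def2-SVP in the gas phase goes with the longer N2-C7 distance at the transition state.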